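What is the barrier of the step `C[C@@H:1]([CH:8]=[CH2:6])[CH2:9][C:2](C(F)(F)F)=[CH2:5]>>C/[CH:1]=[CH:8]/[CH2:6][CH2:5][C:2](C(F)(F)F)=[CH2:9]`, and which number does the word barrier stand for? C1 carries the methyl group and the vinyl unit of C8 and C6, and it is joined through the methylene carbon C9 to C2. C2 bears the trifluoromethyl group and the methylene end C5. Across the step C6-C5 forms, C1-C9 breaks, C8-C1 rises to a double bond, C9-C2 rises to a double bond, C6-C8 drops to a single bond and C2-C5 drops to a single bond. The step drawn here, read from left to right, is a Cope rearrangement. At the saddle point the reacting atoms form a ring of six atoms in the chair shape.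

The forecaster reasoned that a terminal alkene turning into an internal trans alkene should make the step downhill. The alkene with the trifluoromethyl group should stay as substituted as before. For the barrier the forecaster assumed a value near that of the unsubstituted parent step. It reasoned that the methyl group on C1 should lower the barrier slightly by stabilising the character developing there. It expected the trifluoromethyl group on C2 to have a small effect.

The setting, unless another is named: electronic energy, ωB97M-V/def2-TZVP//B3LYP-D3(BJ)/def2-SVP, the gas phase, with a barrier measured from the reactant at its lowest located minimum. The calculation finds a barrier of 34.6 kcal/mol at ωB97M-V/def2-TZVP//B3LYP-D3(BJ)/def2-SVP in the gas phase, in electronic energy, above the reactant at its lowest located minimum. As for the climb, the blind forecast of 32.0 kcal/mol for the barrier in electronic energy above the reactant at its lowest located minimum at ωB97M-V/def2-TZVP//B3LYP-D3(BJ)/def2-SVP in the gas phase was 2.6 kcal/mol too low.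

Vibrations enter first, with a barrier of 33.7 kcal/mol at ωB97M-V/def2-TZVP//B3LYP-D3(BJ)/def2-SVP in the gas phase, in electronic energy with zero-point energy, above the reactant at its lowest located minimum. Next comes a barrier of 33.1 kcal/mol at ωB97M-V/def2-TZVP//B3LYP-D3(BJ)/def2-SVP in the gas phase, in enthalpy, above the reactant at its lowest located minimum. The free energy of activation is the difference in Gibbs free energy between the saddle point and the reactant, the quantity that enters the rate. The harmonic treatment gives a barrier of 35.4 kcal/mol at ωB97M-V/def2-TZVP//B3LYP-D3(BJ)/def2-SVP in the gas phase, in free energy (harmonic, 1 atm), above the reactant at its lowest located minimum. Changing the standard state yields a barrier of 35.4 kcal/mol at ωB97M-V/def2-TZVP//B3LYP-D3(BJ)/def2-SVP in the gas phase, in free energy (harmonic, 1 M), above the reactant at its lowest located minimum. The treatment of the low modes gives a barrier of 34.6 kcal/mol at ωB97M-V/def2-TZVP//B3LYP-D3(BJ)/def2-SVP in the gas phase, in free energy (low modes after Grimme, 1 atm), above the reactant at its lowest located minimum. With that treatment at the other standard state stands a barrier of 34.6 kcal/mol at ωB97M-V/def2-TZVP//B3LYP-D3(BJ)/def2-SVP in the gas phase, in free energy (low modes after Grimme, 1 M), above the reactant at its lowest located minimum.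

The step closes with a -2.2 kcal/mol reaction energy at B3LYP-D3(BJ)/def2-SVP in the gas phase, in electronic energy, between the minima at the two ends of the path. It also shows a -1.3 kcal/mol reaction energy at ωB97M-V/def2-TZVP//B3LYP-D3(BJ)/def2-SVP in the gas phase, in electronic energy, between the minima at the two ends of the path. The step further has a -1.4 kcal/mol reaction energy at ωB97M-V/def2-TZVP//B3LYP-D3(BJ)/def2-SVP in the gas phase, in electronic energy, between the reactant and the product, each at its lowest located minimum. The blind forecast of -4.0 kcal/mol for the reaction energy in electronic energy between the reactant and the product, each at its lowest located minimum at ωB97M-V/def2-TZVP//B3LYP-D3(BJ)/def2-SVP in the gas phase was 2.6 kcal/mol too low.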